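Which bonds does the step `CC(=O)[C:1]#[N+:4][N-:5]C.C1C[C:8](=[O:9])C1>>CC(=O)[C:1]1=[N:4][N:5](C)[C:8]2(CCC2)[O:9]1` make, and what does it do to the two molecules on its left side?

An acetyl group sits on C1 of `CC(=O)[C:1]#[N+:4][N-:5]C`, at one end of the triple bond C1-N4; a methyl group sits on N5, which bears the formal negative charge, and N4 bears the formal positive charge. The partner `C1C[C:8](=[O:9])C1` is cyclobutanone, whose carbonyl carbon C8 stands in a four-membered ring and carries the double bond to O9. As drawn, from left to right, this step is a 1,3-dipolar cycloaddition of a nitrile imine to a carbonyl group.

The left side holds two separate molecules, and the right side holds one, `CC(=O)[C:1]1=[N:4][N:5](C)[C:8]2(CCC2)[O:9]1`. Two bonds form: C1-O9 joins the carbon end of the nitrile imine to the carbonyl oxygen, and N5-C8 joins its methylated nitrogen to the carbonyl carbon. O9-C8 drops to a single bond. C1-N4 is drawn as a triple bond on the left and as a double bond on the right. No pair of atoms bonded on the left is parted on the right. The product carries no formal charge on any atom. Atoms C1, N4, N5, C8 and O9 make up a five-membered ring in the product, and C8 also belongs to the four-membered ring, as a spiro centre.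

Geometries, harmonic frequencies and energies are all computed at B3LYP-D3(BJ)/def2-SVP in the gas phase; in this class two molecules become one; both reaction energies are differences between the separate, relaxed molecules of the two sides, product side less reactant side; free energies are for ideal gases at 298.15 K, each species at 1 atm. This step has an electronic reaction energy of -49.0 kcal/mol; in free energy it stands at -28.8 kcal/mol: a correction of +20.2 kcal/mol. +16.8 kcal/mol is the entropy term by itself: two freely moving molecules have become one, which trades translation and rotation for vibration; beside the entropy term stands +3.4 kcal/mol of zero-point energy and thermal enthalpy. Whatever the class, over 22,021 computed steps in which two molecules become one, the largest with 28 non-hydrogen atoms, +18.1 kcal/mol is the median correction, and from +16.1 kcal/mol to +19.7 kcal/mol lie four in five; so a step of no known class is estimated by its electronic reaction energy plus 18.1 kcal/mol, with 2.0 kcal/mol as the margin. That count is mostly of cycloadditions, though, and a whole class of any kind can lie outside its margin, often at about 15 kcal/mol. The 67 steps counted for this class have their median correction at +19.0 kcal/mol, and four in five of the corrections lie between +17.7 kcal/mol and +20.1 kcal/mol; the step told here stands over that range. The class's rule gives a further step's reaction energy in free energy as its electronic reaction energy plus 19.0 kcal/mol, give or take 1.3 kcal/mol, that range's farthest reach from its median; a margin here is on the correction alone, not on the reaction energy's own accuracy. This step by the coarser rule: -30.9 kcal/mol, against -28.8 kcal/mol from the calculation, a gap of 2.1 kcal/mol, outside that rule's margin of 2.0 kcal/mol. Worked with the class's median, -49.0 kcal/mol plus 19.0 kcal/mol comes to -30.0 kcal/mol, 1.2 kcal/mol from the computed -28.8 kcal/mol, inside the class's margin of 1.3 kcal/mol; the nearer estimate is the class's; since the class's margin is the longer side of the class's range, a step beyond the end nearer the median can still lie inside that margin.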